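What do the two paths have in common before anything happens? Their starting point: the same two molecules, `c1ccc([C:6]#[N+:8][CH2-:4])cc1` and `C[C:2]#[CH:3]`. One molecule has C6 carrying the phenyl ring and triply bonded to N8, which bears the formal plus charge. N8 is joined in turn to C4, a methylene end with the formal minus charge. The other molecule has C2 carrying the methyl group and C3 carrying a hydrogen, and these two carbons are triply bonded. Both paths join C6 and C4 to the two carbons of the alkyne. Both paths form two bonds, and both products are five-membered rings. C2 and C3 are triply bonded at the start and doubly bonded in each drawn product, and so are C6 and N8.

Where, then, is the fork? It lies in which end meets which carbon. One way is drawn as `c1ccc([C:6]#[N+:8][CH2-:4])cc1.C[C:2]#[CH:3]>>C[C:2]1=[CH:3][C:6](c2ccccc2)=[N:8][CH2:4]1`: C6-C3 and C4-C2 form, and C6, the substituted carbon of the one molecule, meets the unsubstituted carbon of the other. The other way is drawn as `c1ccc([C:6]#[N+:8][CH2-:4])cc1.C[C:2]#[CH:3]>>C[C:2]1=[CH:3][CH2:4][N:8]=[C:6]1c1ccccc1`: C6-C2 and C4-C3 form, and C6 meets the substituted carbon C2.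

The drawings leave the important matters open, and a sceptic takes nothing on trust. How close are the reacting atoms at each transition state? How far has each new bond come? How high is each barrier, counted from the shared starting point?

Two measures are needed at each transition state, and the second needs defining: the bond orders are of Wiberg's kind, in the IAO basis, at B3LYP-D3(BJ)/def2-SVP. Take the pair C6-C3 and C4-C2. How wide are the two gaps? The optimised structure has lengths of 2.43 Å for C6-C3 and 2.51 Å for C4-C2 at the transition state of the substituted carbon at unsubstituted carbon path. A distance is one thing, bonding another, so how far have these two bonds come? C6-C3 stands at 19% of its change in bond order, and C4-C2 stands at 20% of its change in bond order.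

Now the pair C6-C2 and C4-C3, put to the same two questions. Here the calculation finds lengths of 2.50 Å for C6-C2 and 2.41 Å for C4-C3 at the transition state of the substituted carbon at substituted carbon path. And the progress of this pair? C6-C2 stands at 19% of its change in bond order, and C4-C3 stands at 22% of its change in bond order.

Geometry still leaves the question of height. What does it take to reach each saddle point from the two molecules apart? A number means something only with its terms stated: the level is ωB97M-V/def2-TZVP//B3LYP-D3(BJ)/def2-SVP in the gas phase, the energies are given in electronic energy and a barrier is counted from the separated molecules, unless something else is named. For the two paths, the barrier in electronic energy above the separated molecules at ωB97M-V/def2-TZVP//B3LYP-D3(BJ)/def2-SVP in the gas phase on the substituted carbon at substituted carbon path, 9.8 kcal/mol, and that on the substituted carbon at unsubstituted carbon path, 10.6 kcal/mol, are about the same. How wide is the gap between them? The barrier in electronic energy above the separated molecules at ωB97M-V/def2-TZVP//B3LYP-D3(BJ)/def2-SVP in the gas phase of the substituted carbon at unsubstituted carbon path and that of the substituted carbon at substituted carbon path lie 0.8 kcal/mol apart, which counts as about the same. Can either path be named on that basis? The substituted carbon at substituted carbon path and the substituted carbon at unsubstituted carbon path lie too close to name a winner.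

What, then, can be said of the two transition states themselves? The position along the path comes next. The transition state is early in both paths. Within each pair, which distance is the shorter one? C6-C3 at the transition state of the substituted carbon at unsubstituted carbon path, 2.43 Å, is shorter than C4-C2, 2.51 Å. On the other route, C6-C2 at the transition state of the substituted carbon at substituted carbon path, 2.50 Å, is longer than C4-C3, 2.41 Å. Does an uneven pair of distances carry over into uneven bonding? For that the progress has to be consulted. At the transition state of the substituted carbon at unsubstituted carbon path, C4-C2 and C6-C3 are about equally far along, and C4-C3 and C6-C2 are about equally far along at the transition state of the substituted carbon at substituted carbon path.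

What about the other end of each path, the two finished rings? The reaction energy in electronic energy between the separate, relaxed molecules of the two sides at ωB97M-V/def2-TZVP//B3LYP-D3(BJ)/def2-SVP in the gas phase on the substituted carbon at unsubstituted carbon path, -95.6 kcal/mol, is lower than that on the substituted carbon at substituted carbon path, -93.5 kcal/mol. One check remains. And the barriers at the level that supplied the geometries? The barrier in electronic energy above the separated molecules at B3LYP-D3(BJ)/def2-SVP in the gas phase on the substituted carbon at substituted carbon path, 7.2 kcal/mol, and that on the substituted carbon at unsubstituted carbon path, 7.7 kcal/mol, are about the same.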